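The bonds at stake are all in one reaction: `CO[C:2]1(OC)[N:1]=[N:3][C:6](C#N)(C#N)[O:5]1>>CO[C:2](OC)=[O+:5][C-:6](C#N)C#N.[N:1]#[N:3]`. Reading the left side, the ring has five atoms: C2, N1, N3, C6 and O5. C2 carries two methoxy groups, C6 carries two cyano groups, and O5 links the two carbons on one side of the ring. On the other side N1 and N3 link them, joined to each other by a double bond. Two bonds have to break, C2-N1 and N3-C6. No bond has to be made between atoms that were apart. On the right, N1-N3 is drawn as the triple bond of free dinitrogen, C2-O5 rises to a double bond, O5 carries a positive charge and C6 a negative one. As drawn, from left to right, this step is a loss of dinitrogen from a 2,5-dihydro-1,3,4-oxadiazole to a short-lived carbonyl ylide.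

A chemist planning around this ring wants to know what it costs to lose the nitrogen. How high is the barrier? And how much does that number depend on the level of theory chosen? The saddle point and the minima on both sides were optimised at B3LYP-D3(BJ)/def2-SVP, and each other level below is a single point on those geometries. The level is B3LYP-D3(BJ)/def2-SVP in the gas phase and the energies are given in electronic energy, unless something else is named; a barrier is counted from the reactant at its lowest located minimum.

Three other levels are on hand, and the shifts come ahead of the barriers. One differs from the geometry's own level in its basis set alone. There, in electronic energy in the gas phase, the change from B3LYP-D3(BJ)/def2-SVP to B3LYP-D3(BJ)/6-31G(d)//B3LYP-D3(BJ)/def2-SVP moves the barrier, counted from the reactant at its lowest located minimum, by 0.7 kcal/mol, which counts as about the same. Another changes both the functional and the basis set. With it, in electronic energy in the gas phase, the change from B3LYP-D3(BJ)/def2-SVP to PBE0-D3(BJ)/def2-TZVP//B3LYP-D3(BJ)/def2-SVP raises the barrier, counted from the reactant at its lowest located minimum, by 3.4 kcal/mol. The third keeps the basis set of the geometry's own level and changes the functional. Here, in electronic energy in the gas phase, the change from B3LYP-D3(BJ)/def2-SVP to ωB97X-D/def2-SVP//B3LYP-D3(BJ)/def2-SVP raises the barrier, counted from the reactant at its lowest located minimum, by 5.9 kcal/mol.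

Now the barriers themselves, in the same sequence, starting from the geometry's own level. The calculation places the step at a 3.3 kcal/mol barrier in electronic energy above the reactant at its lowest located minimum at B3LYP-D3(BJ)/def2-SVP in the gas phase. With the basis set swapped, the step has a 4.0 kcal/mol barrier in electronic energy above the reactant at its lowest located minimum at B3LYP-D3(BJ)/6-31G(d)//B3LYP-D3(BJ)/def2-SVP in the gas phase. Changing both functional and basis set gives a 6.7 kcal/mol barrier in electronic energy above the reactant at its lowest located minimum at PBE0-D3(BJ)/def2-TZVP//B3LYP-D3(BJ)/def2-SVP in the gas phase. The remaining level leaves a 9.2 kcal/mol barrier in electronic energy above the reactant at its lowest located minimum at ωB97X-D/def2-SVP//B3LYP-D3(BJ)/def2-SVP in the gas phase.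

Now the other end of the step, with dinitrogen gone and the carbonyl ylide in its place. How much energy comes back there, and what does each level say? The geometry's own level has a reaction energy of -11.0 kcal/mol in electronic energy between the separate, relaxed molecules of the two sides at B3LYP-D3(BJ)/def2-SVP in the gas phase. With the basis set swapped, the step shows a reaction energy of -8.2 kcal/mol in electronic energy between the separate, relaxed molecules of the two sides at B3LYP-D3(BJ)/6-31G(d)//B3LYP-D3(BJ)/def2-SVP in the gas phase. Changing both functional and basis set gives a reaction energy of -8.0 kcal/mol in electronic energy between the separate, relaxed molecules of the two sides at PBE0-D3(BJ)/def2-TZVP//B3LYP-D3(BJ)/def2-SVP in the gas phase. The remaining level leaves a reaction energy of -7.5 kcal/mol in electronic energy between the separate, relaxed molecules of the two sides at ωB97X-D/def2-SVP//B3LYP-D3(BJ)/def2-SVP in the gas phase.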